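As drawn, the reacting carbon of one partner carries a methyl group and an oxazole ring, and the reacting carbon of the other carries one hydrogen: `[CH:5]#[N+:8][S-:6].C[C:2](c1ncco1)=[O:1]>>C[C@@:2]1(c2ncco2)[CH:5]=[N:8][S:6][O:1]1`.

The step drawn here, read from left to right, is a 1,3-dipolar cycloaddition of a nitrile sulfide to a carbonyl group. This way round is one of two ways in which these two partners could add; calculation alone does not settle which way such partners take in an experiment.

On the left stand two molecules. The nitrile sulfide is a chain of three heavy atoms, with the triple bond C5-N8, S6 attached to N8, a formal positive charge on N8 and a formal negative charge on S6. The ketone has its carbonyl carbon C2 double-bonded to O1, and the oxazole ring joins C2 through the ring carbon that lies between the ring oxygen and the ring nitrogen. On the right stands one molecule, drawn with no formal charges and built on a five-membered ring of C2, C5, N8, S6 and O1. Two bonds are new there: C5-C2 forms between the two reacting carbons, and S6-O1 forms between sulfur and oxygen. No link between atoms is gone. C5-N8 is drawn as a double bond on this side, and C2-O1 drops to a single bond. C2 bears four different groups on the product side, namely O1, C5, the methyl group and the oxazole ring, and the drawing gives one configuration at that centre.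

All energies are electronic energies in the gas phase; only the level of the energy changes: the geometries are those of B3LYP-D3(BJ)/def2-SVP; each reaction energy is taken between the separate, relaxed molecules of the two sides. This step's reaction energy reads -12.6 kcal/mol at B3LYP-D3(BJ)/def2-SVP and -24.1 kcal/mol at ωB97M-V/def2-TZVP: the reaction energy shifts by -11.5 kcal/mol. Over 63 counted steps of this class, the shift has its median at -8.3 kcal/mol; -10.0 kcal/mol to -6.9 kcal/mol holds eight of ten; this step, not one of those counted, lies under that span. For a further step of this class, the class's rule gives its reaction energy at ωB97M-V/def2-TZVP as the one at B3LYP-D3(BJ)/def2-SVP less 8.3 kcal/mol, usually to within 1.7 kcal/mol, that span's farthest reach from its median; the margin is on the shift between the two levels alone, not on how accurate either level is. Applied to this step, the rule turns -12.6 kcal/mol into -20.9 kcal/mol (less 8.3 kcal/mol); at ωB97M-V/def2-TZVP the calculation gives -24.1 kcal/mol, a gap of 3.2 kcal/mol, outside the margin.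

How often such an estimate holds was counted on some computed cases of the class; for further cases it may hold less often.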